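`CC(C)Cc1cccc(-[c:7]2[n:3][s:5][c:8](=O)[o:4]2)c1`

Look first at what hangs on the ring. C7 carries the aryl ring with its isobutyl group, and it is bonded to N3 and to O4. C8 carries the carbonyl oxygen, and it is bonded to O4 and to S5. S5 is bonded to N3, so these atoms make one closed ring. That heterocycle has five ring atoms.

The step as drawn is `CC(C)Cc1cccc(-[c:7]2[n:3][s:5][c:8](=O)[o:4]2)c1>>CC(C)Cc1cccc([C:7]#[N+:3][S-:5])c1.O=[C:8]=[O:4]`.

As drawn, from left to right, this step is a loss of carbon dioxide from a 1,3,4-oxathiazol-2-one to a nitrile sulfide.

As drawn, two ring bonds break, C7-O4 and S5-C8. On the right-hand side, C7 and N3 are joined by a triple bond, N3 carries the positive formal charge and S5 the negative one. C8 and O4 leave with the carbonyl oxygen as carbon dioxide. No bond forms between the two products.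

What would a chemist guess from that drawing alone? The forecaster reasoned that the closed ring had to be torn open before the freed carbon dioxide paid anything back. It expected that cost to fix the height of the barrier. The forecaster judged the nitrile sulfide to be a high-energy dipole and carbon dioxide to be exceptionally stable. It expected the two to roughly offset and thought the products would end up above the reactant in electronic energy.

Now for the height of the climb. Barriers are counted from the reactant at its lowest located minimum; unless something else is named they are given in electronic energy, in the gas phase, at ωB97M-V/def2-TZVP//B3LYP-D3(BJ)/def2-SVP. The calculation gives a 41.0 kcal/mol barrier in electronic energy above the reactant at its lowest located minimum at ωB97M-V/def2-TZVP//B3LYP-D3(BJ)/def2-SVP in the gas phase. The blind forecast of 33.0 kcal/mol for the barrier in electronic energy above the reactant at its lowest located minimum at ωB97M-V/def2-TZVP//B3LYP-D3(BJ)/def2-SVP in the gas phase was 8.0 kcal/mol too low.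

What does the same saddle point give at other levels? The barrier in electronic energy above the reactant at its lowest located minimum in the gas phase, always with the saddle point and the minima on both sides as optimised at B3LYP-D3(BJ)/def2-SVP, comes to 33.5 kcal/mol at B3LYP-D3(BJ)/def2-SVP, 33.9 kcal/mol at B3LYP-D3(BJ)/6-31G(d), 37.5 kcal/mol at ωB97X-D/6-311+G(d,p) and 41.0 kcal/mol at ωB97M-V/def2-TZVP. Two of those numbers can be set directly against the level that supplied the geometry. For the first, set against B3LYP-D3(BJ)/def2-SVP, B3LYP-D3(BJ)/6-31G(d)//B3LYP-D3(BJ)/def2-SVP moves the barrier, counted from the reactant at its lowest located minimum, by 0.4 kcal/mol, which counts as about the same, both in electronic energy in the gas phase. For the second, set against B3LYP-D3(BJ)/def2-SVP, ωB97X-D/6-311+G(d,p)//B3LYP-D3(BJ)/def2-SVP raises the barrier, counted from the reactant at its lowest located minimum, by 4.0 kcal/mol, both in electronic energy in the gas phase.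

Solvent comes last, with two continuum models for each of two solvents. For the first solvent, going from the gas phase to a conductor-like polarizable continuum model of toluene at B3LYP-D3(BJ)/def2-SVP, in electronic energy, moves the barrier, counted from the reactant at its lowest located minimum, by 0.6 kcal/mol, which counts as about the same. With its second model, going from the gas phase to the SMD (solvation model based on density) continuum model of toluene at B3LYP-D3(BJ)/def2-SVP, in electronic energy, moves the barrier, counted from the reactant at its lowest located minimum, by 0.9 kcal/mol, which counts as about the same. The other solvent comes next. Here, going from the gas phase to a conductor-like polarizable continuum model of acetonitrile at B3LYP-D3(BJ)/def2-SVP, in electronic energy, lowers the barrier, counted from the reactant at its lowest located minimum, by 1.3 kcal/mol. And with the second model of that solvent, going from the gas phase to the SMD (solvation model based on density) continuum model of acetonitrile at B3LYP-D3(BJ)/def2-SVP, in electronic energy, lowers the barrier, counted from the reactant at its lowest located minimum, by 1.6 kcal/mol.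

That leaves the question of where the step leads, with the nitrile sulfide and carbon dioxide on the right-hand side. The calculation finds a reaction energy in electronic energy between the minima at the two ends of the path at B3LYP-D3(BJ)/def2-SVP in the gas phase that comes to 8.3 kcal/mol. It also has a reaction energy in electronic energy between the minima at the two ends of the path at ωB97M-V/def2-TZVP//B3LYP-D3(BJ)/def2-SVP in the gas phase that comes to 17.1 kcal/mol. The last figure is a reaction energy in electronic energy between the separate, relaxed molecules of the two sides at ωB97M-V/def2-TZVP//B3LYP-D3(BJ)/def2-SVP in the gas phase that comes to 21.7 kcal/mol. The blind forecast of 10.0 kcal/mol for the reaction energy in electronic energy between the separate, relaxed molecules of the two sides at ωB97M-V/def2-TZVP//B3LYP-D3(BJ)/def2-SVP in the gas phase was 11.7 kcal/mol too low.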